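On the left of `C[Si](C)(C)Oc1ccc[c:1](-[c:8]2[n:7][o:4][c:6](=O)[o:5]2)c1>>C[Si](C)(C)Oc1ccc[c:1]([N:7]=[C:8]=[O:5])c1.O=[C:6]=[O:4]`, a benzene ring is bonded through C1 to C8 of a five-membered ring, and a trimethylsilyloxy group stands meta to C1 on that benzene ring. The step drawn here, read from left to right, is a loss of carbon dioxide from a dioxazolone to an isocyanate (the Lossen type).

The two carbons next to C1 each carry a hydrogen, so C1 has only ring neighbours and C8 beside it. The five-membered ring of `C[Si](C)(C)Oc1ccc[c:1](-[c:8]2[n:7][o:4][c:6](=O)[o:5]2)c1` runs C8, N7, O4, C6, O5 and back to C8. C8 bears the benzene ring. N7 bears no group of its own and has only its two ring neighbours. C6 carries a carbonyl oxygen outside the ring, and this oxygen has no label. The two ring oxygens sit in different places: O4 lies between N7 and C6, while O5 lies between C8 and C6.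

Now the bonds. C1-C8 breaks. C1-N7 forms, and the benzene ring has changed its point of attachment from carbon to nitrogen. N7-O4 breaks. C6-O5 breaks. With those two ring bonds gone, the five-membered ring is open at two places and falls into two molecules. C8-O5 rises to a double bond. O4-C6 rises to a double bond. In `C[Si](C)(C)Oc1ccc[c:1]([N:7]=[C:8]=[O:5])c1`, N7 now bears the benzene ring, and C8 bears only N7 and O5. The second product, `O=[C:6]=[O:4]`, is C6 with O4 and the unlabelled oxygen. The trimethylsilyloxy group takes no part in these changes and stays in its place on the benzene ring.

The geometries come from B3LYP-D3(BJ)/def2-SVP; the barriers, electronic energies in the gas phase, count from the reactant at its lowest located minimum. 42.5 kcal/mol at B3LYP-D3(BJ)/def2-SVP, 45.5 kcal/mol at ωB97M-V/def2-TZVP: this step's barrier moves by +3.0 kcal/mol between the two. The class's own record, 132 steps computed alike: a median move of +3.4 kcal/mol, eight of ten from +2.7 kcal/mol to +4.7 kcal/mol: this step lies inside that span. For a next step of this class computed alike: add the class's median to the barrier at B3LYP-D3(BJ)/def2-SVP and allow for 1.3 kcal/mol: so near the sum came to the barrier at ωB97M-V/def2-TZVP in eight of ten or more of these steps. This step's own sum, 45.9 kcal/mol, misses its barrier at ωB97M-V/def2-TZVP by 0.4 kcal/mol: within the allowance.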